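What the forecaster could see: the structures, the bonds that change, the level and the medium. What it could not see: any number from the calculation.

The step as drawn: `[cH:9]1[c:5]2c([C@@](C(=O)N2)(O)c2c3c(cccc3)[nH]c2C)cc[cH:2]1.F[C:7](F)F>>c1(c([nH]c2c1cccc2)C)[C@@]1(O)C(=O)N[C:5]2C1=CC=[CH:2][C@H:9]2[C:7](F)(F)F`. As drawn, the step is an addition of a small carbon radical to a carbon of a six-membered aromatic ring. In the substrate, C5 carries the amide nitrogen, C9 is bonded to C5 and carries a hydrogen, and C2 lies on the other side of C9. The radical carbon of the partner is C7. In the product, C9 carries both its hydrogen and the trifluoromethyl group, and C5 is drawn as the radical carbon. C9-C7 is the new bond, and C5-C9 and C9-C2 each drop to a single bond.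

Now the forecast. The forecaster judged the trifluoromethyl radical strongly electrophilic, with a low-lying singly occupied orbital. It reasoned that the amide nitrogen would donate into the ring and raise the electron density at C9. The forecaster expected the carbonyl group and the hydroxyl-bearing carbon to withdraw only modestly. It argued that the strong new carbon-carbon bond would more than repay what the ring gives up. The addition should then be clearly exothermic. An early transition state should come with it, with a long forming bond and only slight pyramidalisation at C9. It reasoned that polar charge transfer from ring to radical would bring the barrier below that of benzene. The forecaster thought that dispersion attraction from the large substrate would help as well. From all this the forecaster inferred one figure for the barrier and one for the forming C9-C7 distance.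

Now the energies. Barriers start from the isolated molecules, in gas-phase electronic energy. OrbMol v2 (a neural network potential) gave both energies and geometries. The step comes with a reaction energy of -25.7 kcal/mol, between the isolated, relaxed molecules of both sides. This addition has a 2.5 kcal/mol barrier. The blind forecast of 2.0 kcal/mol for the barrier came out 0.5 kcal/mol too low. The path was traced from a single initial conformer.

Next, the ring bonds around C9. The computed geometries have a C5-C9 separation of 1.38 Å at the start of the path, C5-C9 measuring 1.40 Å in the transition structure and C5-C9 measuring 1.49 Å at the path's end. The other ring bond at this carbon shows C9-C2 measuring 1.39 Å at the start of the path, C9-C2 measuring 1.42 Å in the transition structure and C9-C2 measuring 1.51 Å at the end of the path. The new bond shows C9-C7 at 1.53 Å at the path's end and C9-C7 measuring 2.21 Å in the transition state. The guess of 2.35 Å for C9-C7 turned out 0.14 Å too long. The potential was trained to match ωB97M-V in def2-TZVPD. The energy of the separated reactants was raised by four tenths of a kcal/mol, to agree with DFT on steps of this kind.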